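The bonds to make and break, named by atom label, are read from `C[C:6]#[N+:3][N-:2]/[CH:1]=[N:7]/c1cc(F)cc(F)c1>>C[c:6]1[n:3][n:2][cH:1][n:7]1-c1cc(F)cc(F)c1`. As drawn, from left to right, this step is a ring closure of an N-imidoyl nitrile imine to a 4H-1,2,4-triazole. C6-N7 is the one bond to make, and the other changes are changes of bond order along the chain. The reactant is an open chain whose reacting atoms run C6, N3, N2, C1, N7. C6 carries a methyl group and is triple-bonded to N3. N3 bears the formal positive charge and N2 the formal negative charge. N2 is singly bonded to C1, which carries one hydrogen and is double-bonded to N7. N7 carries a phenyl ring with fluorine at both meta positions. C6 and N7 are the two ends of this chain. In the product, C6-N7 closes a five-membered ring, C6-N3 drops to a double bond, N2-C1 rises to a double bond, and C1-N7 drops to a single bond. C6 now bears the methyl group and two ring nitrogens, N7 bears the aryl group and two ring carbons, and both formal charges are gone. Geometries from B3LYP-D3(BJ)/def2-SVP; on them electronic energies in the gas phase, barriers from the reactant at its lowest located minimum. The barrier of this step: 6.3 kcal/mol at B3LYP-D3(BJ)/def2-SVP; 6.1 kcal/mol at B3LYP-D3(BJ)/def2-TZVP; the move, -0.2 kcal/mol. For that change the class's median is -0.2 kcal/mol over 65 steps computed alike; eight of ten lie between -0.5 kcal/mol and +0.2 kcal/mol; this step lies inside that span. The class's median move is small, -0.2 kcal/mol, so it is the allowance that counts; the class's median added to the barrier at B3LYP-D3(BJ)/def2-SVP estimates the barrier at B3LYP-D3(BJ)/def2-TZVP for a next step computed alike, 0.4 kcal/mol being the allowance: in eight of ten cases or more a counted step stayed within the allowance. With no median added, this step's two barriers, 6.3 kcal/mol and 6.1 kcal/mol, are 0.2 kcal/mol apart; the sum with the median is 6.1 kcal/mol, 0.0 kcal/mol the distance left: within the allowance. This step is one of the 65 steps counted.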